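Notes for later, groups first, reading `C[C@@:5]1(c2cccc(F)c2)[CH2:8][CH:2]=[N:7]1>>C/[C:5](c1cccc(F)c1)=[N:7]/[CH:2]=[CH2:8]` from left to right. C5 carries a methyl group and an aryl ring with fluorine in the meta position, and it is drawn as a stereocentre. Its two ring neighbours are C8, a bare methylene, and N7, which has no substituent of its own. C2 holds one hydrogen and sits between C8 and N7, double-bonded to N7. So C5, C8, C2 and N7 form a ring of four atoms, and every group beyond hydrogen hangs on C5. On the right the ring is gone: an open chain with a vinyl end, C8 and C2, attached through N7 to C5. C8-C5 breaks. C8-C2 rises to a double bond, N7-C5 rises to a double bond, and C2-N7 drops to a single bond. The aryl ring and the methyl group stay on C5, now a carbon of a double bond to N7.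

As drawn, from left to right, this step is a four-electron ring opening of a 1-azetine.

The saddle point and the minima on both sides were optimised at B3LYP-D3(BJ)/def2-SVP, and each other level below is a single point on those geometries. What I want from this step: how high is the saddle point above the reactant, where does the open chain land relative to the reactant, and how far do those two numbers differ from level to level?

Convention for everything below: unless the sentence names something else, read every energy as electronic energy at B3LYP-D3(BJ)/def2-SVP in the gas phase and every barrier as measured from the reactant at its lowest located minimum.

The geometry's own level comes first. The calculation finds a 33.0 kcal/mol barrier at B3LYP-D3(BJ)/def2-SVP in the gas phase, in electronic energy, above the reactant at its lowest located minimum for breaking C8-C5. For the open chain, the step comes out with a -9.4 kcal/mol reaction energy at B3LYP-D3(BJ)/def2-SVP in the gas phase, in electronic energy, between the reactant and the product, each at its lowest located minimum.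

Now the single points, taking one basis set after another. On those structures the step shows a 37.5 kcal/mol barrier at M06-2X/6-311+G(d,p)//B3LYP-D3(BJ)/def2-SVP in the gas phase, in electronic energy, above the reactant at its lowest located minimum. The open chain comes with a -5.3 kcal/mol reaction energy at M06-2X/6-311+G(d,p)//B3LYP-D3(BJ)/def2-SVP in the gas phase, in electronic energy, between the reactant and the product, each at its lowest located minimum. Going from B3LYP-D3(BJ)/def2-SVP to M06-2X/6-311+G(d,p)//B3LYP-D3(BJ)/def2-SVP, in electronic energy in the gas phase, raises the barrier, counted from the reactant at its lowest located minimum, by 4.5 kcal/mol.

Next single point, on those structures again. The step now shows a 38.9 kcal/mol barrier at M06-2X/6-31G(d)//B3LYP-D3(BJ)/def2-SVP in the gas phase, in electronic energy, above the reactant at its lowest located minimum. The open chain comes with a -4.2 kcal/mol reaction energy at M06-2X/6-31G(d)//B3LYP-D3(BJ)/def2-SVP in the gas phase, in electronic energy, between the reactant and the product, each at its lowest located minimum. Going from B3LYP-D3(BJ)/def2-SVP to M06-2X/6-31G(d)//B3LYP-D3(BJ)/def2-SVP, in electronic energy in the gas phase, raises the barrier, counted from the reactant at its lowest located minimum, by 5.9 kcal/mol.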